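Let us start with what you can read straight off the drawing. `C[C:2]#[N+:4][S-:6].O=C/[CH:9]=[CH:3]/c1ccco1>>C[C:2]1=[N:4][S:6][C@@H:9](C=O)[C@@H:3]1c1ccco1` In the left-hand molecule a methyl group sits on C2, and C2 is joined by a triple bond to N4, which carries the positive formal charge. N4 is joined to S6, which carries the negative formal charge. In the right-hand molecule C9 and C3 share the double bond: C9 bears the aldehyde group, and C3 bears the furan ring. What kind of step is this? As drawn, from left to right, this step is a 1,3-dipolar cycloaddition of a nitrile sulfide to an alkene.

Now read the right side of the arrow. C2-C3 and S6-C9 are the two bonds that form. You will see that C2-N4 is drawn triple on the left and double on the right, and that C3-C9 is drawn double on the left and single on the right. The product as drawn holds a five-membered ring, with nitrogen and sulfur side by side in it. So the carbon end of the left-hand molecule, C2, meets the furan-bearing C3, and its sulfur end, S6, meets the aldehyde-bearing C9. All three groups stay where they were: the methyl group on C2, the aldehyde group on C9, the furan ring on C3.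

Three things stay open, and the drawing holds none of them: the position of the transition state, its height, and the course of the two new bonds. You need two conventions for the numbers. Bond orders are Wiberg bond orders in the IAO basis and charges are IAO charges. Unless something else is named, an energy here is an electronic energy at B3LYP-D3(BJ)/def2-SVP in the gas phase, and a barrier is counted from the complex of the two partners.

Now follow the path from the reactant end. Put your eye on C2 facing C3, and on S6 facing C9. In the calculation, at 3% of the stretch of the path in which the bonds change the electronic energy at B3LYP-D3(BJ)/def2-SVP in the gas phase is 5.0 kcal/mol above the complex of the two partners, with C2-C3 at 2.65 Å (bond order 0.05), S6-C9 at 2.91 Å (0.07).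

Where does the transition state lie? The transition state lies at 37% of the stretch of the path in which the bonds change. Is that early or late? Judged by how far the bond changes have come, the transition state is early. And how high is it? The calculation gives an 11.0 kcal/mol barrier in electronic energy above the complex of the two partners at B3LYP-D3(BJ)/def2-SVP in the gas phase. Next to it stands a 13.1 kcal/mol barrier in electronic energy above the complex of the two partners at ωB97M-V/def2-TZVP//B3LYP-D3(BJ)/def2-SVP in the gas phase.

Do C2-C3 and S6-C9 change together or one after the other? Along the path the bonds change in one stage. And each bond on its own? C2-C3 reaches half of its change at 46% of the stretch of the path in which the bonds change, and S6-C9 reaches half of its change at 55% of that stretch.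

Look once more at C2-C3 and S6-C9. On the computed path, at 99% of the stretch of the path in which the bonds change the electronic energy at B3LYP-D3(BJ)/def2-SVP in the gas phase is 19.0 kcal/mol below the complex of the two partners, with C2-C3 at 1.55 Å (bond order 0.93), S6-C9 at 2.04 Å (0.84). Note that at 99% of that stretch the path is not yet at its end: the energy there lies 6.3 kcal/mol above the minimum at the product end of the path. The calculation gives a reaction energy of -25.3 kcal/mol in electronic energy between the minima at the two ends of the path at B3LYP-D3(BJ)/def2-SVP in the gas phase. With the geometries unchanged, a better level, ωB97M-V/def2-TZVP, gives this step a reaction energy of -37.3 kcal/mol.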